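`C/[N:6]=[C:3](\C(F)(F)F)[O:8][c:7]1ccc([N+](=O)[O-])cc1>>C[N:6]([C:3](C(F)(F)F)=[O:8])[c:7]1ccc([N+](=O)[O-])cc1`

`COCc1cc[c:7]([O:8]/[C:3](C(F)(F)F)=[N:6]/C)cc1>>COCc1cc[c:7]([N:6](C)[C:3](C(F)(F)F)=[O:8])cc1`

The two reactions shown share their class: either one, taken from left to right as drawn, is a Chapman rearrangement.

Both reactions share one reacting core, and the same four labelled atoms carry every bond change: C3, N6, C7 and O8. The left-hand side of each reaction holds a single molecule. There C3 bears a trifluoromethyl group, is double-bonded to N6, which carries a methyl group, and is single-bonded to O8. O8 links this unit to a benzene ring at C7. The right-hand side of each reaction also holds a single molecule, a tertiary amide of trifluoroacetic acid. Here N6 carries the methyl group, C3 and the ring at C7, and O8 is the carbonyl oxygen on C3.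

The right-hand side has a bond that the left-hand side lacks: C7-N6 forms. On the way across the arrow, C7-O8 is lost. C3 stays bonded to both of its neighbours: O8-C3 rises to a double bond, and C3-N6 drops to a single bond.

The one group that is changed sits on the benzene ring. The nitro member has a nitro group there, and the methoxymethyl member has a methoxymethyl group. In each member, on both sides of the arrow, this group stands on the ring carbon para to C7. That ring carbon lies three ring bonds from C7. On either side, the group is further off from the atoms whose bonds change.

Right-hand side less left-hand side, taken between the reactant and the product, each at its lowest located minimum: that is either member's reaction energy; in the solvent model no structure is relaxed again: reactants and products stand as optimised in the gas phase; what is compared throughout is the electronic reaction energy at B3LYP-D3(BJ)/def2-SVP; reaction energies are ranked with their signs, the more negative being the lower, and not ranked at 1.0 kcal/mol or less apart.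

In the gas phase the nitro member shows a reaction energy of -19.8 kcal/mol, the methoxymethyl member one of -21.8 kcal/mol, so that the methoxymethyl member lies 2.0 kcal/mol lower.

The nitro member has a reaction energy of -23.0 kcal/mol in a conductor-like polarizable continuum model of acetonitrile, the methoxymethyl member one of -24.8 kcal/mol; the methoxymethyl member's reaction energy is the lower of the two, by 1.8 kcal/mol.

On paper, the methoxymethyl member's reaction forwards and the nitro member's backwards add up to an exchange, whose energy is the methoxymethyl member's reaction energy less the nitro member's.

The shifts from the gas phase to the conductor-like model of acetonitrile are -3.2 kcal/mol (the nitro member) and -3.0 kcal/mol (the methoxymethyl member); with its sign, the difference is -2.0 kcal/mol before and -1.8 kcal/mol after the change, 0.2 kcal/mol apart.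

In this class, where 178 pairs of 132 reactions are counted, signs aside, the median is 1.3 kcal/mol for a reaction energy's shift and 0.3 kcal/mol for a difference's change, and 0.9 kcal/mol bounds the change in eight pairs out of ten; 67 pairs can be ranked in the gas phase, and in the conductor-like model of acetonitrile the ranking is unchanged in 47, reversed in 1 and lost, as too close, in 19; this pair was itself counted.

On a further pair from this class, carry the difference in the gas phase over unchanged; eight times out of ten the difference in the conductor-like model of acetonitrile lies within 0.9 kcal/mol of that; the ranking is kept in 47 of 67 ranked pairs; for a single reaction energy the median shift is 1.3 kcal/mol, two times the difference's 0.3 kcal/mol or more; what is measured is the change of medium, not the error of the continuum model.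

The rule, applied to this pair, misses by 0.2 kcal/mol, within the 0.9 kcal/mol allowed; and the methoxymethyl member keeps the lower reaction energy from the gas phase to the conductor-like model of acetonitrile.

How often such an estimate holds was counted on some computed cases of the class; for further cases it may hold less often.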